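`[BH3-:7][NH3+:3].C1CC1[N:5]=[CH2:8]`

A cyclopropyl ring sits on the imine nitrogen N5, and C8, at the other end of the double bond, is a methylene end, in the reaction `[BH3-:7][NH3+:3].C1CC1[N:5]=[CH2:8]>>[BH2:7][NH2:3].C1CC1[NH:5][CH3:8]`. The step drawn here, read from left to right, is a transfer of two hydrogens from an amine borane to an imine. In the amine borane `[BH3-:7][NH3+:3]`, N3 carries three hydrogens and a formal positive charge, B7 carries three hydrogens and a formal negative charge, and a single bond joins the two atoms. Among these hydrogens, H3 stands on N3 and H7 on B7. The H3-N3 bond breaks and the new H3-N5 bond forms; the B7-H7 bond breaks and the new H7-C8 bond forms. C8-N5 drops to a single bond. In the products, `[BH2:7][NH2:3]` has B7 and N3 free of formal charge, each bearing two hydrogens, while in `[CH3:8][NH:5]C1CC1` N5 bears the former H3 and C8 bears three hydrogens. The geometries come from B3LYP-D3(BJ)/def2-SVP; the barriers, electronic energies in the gas phase, count from the separated molecules. +4.4 kcal/mol: by so much this step's barrier moves from B3LYP-D3(BJ)/def2-SVP, 5.6 kcal/mol, to B3LYP-D3(BJ)/def2-TZVP, 10.0 kcal/mol. That move has a median of +4.5 kcal/mol in its class (73 steps computed alike) and runs from +4.1 kcal/mol to +6.0 kcal/mol in eight of ten: this step lies inside that span. What to allow for on a next step of this class computed alike: 1.5 kcal/mol around the barrier at B3LYP-D3(BJ)/def2-SVP with the class's median added, as in eight of ten or more of these steps. Taken as it is, this step's barrier at B3LYP-D3(BJ)/def2-SVP misses the one at B3LYP-D3(BJ)/def2-TZVP by 4.4 kcal/mol; adding the median gives 10.1 kcal/mol and leaves 0.1 kcal/mol: within the allowance. None of the 73 steps counted is this step.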